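`C/[C:8](C1OCCO1)=[S+:1]\[O-:3].O=C[CH:7]=[CH2:2]`

What happens to the barrier and the transition state when the formyl group on C7 is replaced by a trifluoromethyl group?

Start with the ring of five atoms in which the bonds change: C8, S1 and O3 from one molecule, C7 and C2 from the other. In `C/[C:8](=[S+:1]\[O-:3])C1OCCO1`, C8 carries a methyl group and a ring with two oxygens, and it is doubly bonded to S1, which holds O3. S1 bears a positive formal charge and O3 a negative one. The partner has a double bond between C2, a methylene end, and C7. Two bonds form, C8-C2 and O3-C7, and they close the ring. C8-S1 drops to a single bond, and C2-C7 drops to a single bond. In the product, S1 and O3 stay joined and the formal charges are gone.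

Now the change. One member uses `[CH2:2]=[CH:7]C=O`, the other `[CH2:2]=[CH:7]C(F)(F)F`, and `C/[C:8](=[S+:1]\[O-:3])C1OCCO1` stays the same in both. The group that varies stands on C7, an atom of the ring that gains a bond, and C2 is its neighbour. That placing leaves you with three questions. How high is the barrier in each member? What happens to O3-C7, the new bond at the carbon that carries the group? What happens to C8-C2, the new bond at the neighbouring carbon?

Begin with the energy. The level is ωB97M-V/def2-TZVP//B3LYP-D3(BJ)/def2-SVP in the gas phase and the energies are given in electronic energy, unless something else is named; a barrier is counted from the separated molecules. With that settled, from the formyl member to the trifluoromethyl member the barrier in electronic energy above the separated molecules at ωB97M-V/def2-TZVP//B3LYP-D3(BJ)/def2-SVP in the gas phase goes up by 2.3 kcal/mol, from 21.0 kcal/mol to 23.3 kcal/mol.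

Next, go to the transition state of each member and read the bonds one at a time. The bond orders are of Wiberg's kind, in the IAO basis, at B3LYP-D3(BJ)/def2-SVP. C7 carries the group that was changed. The bond to look at next is O3-C7, and in the calculation O3-C7 at the transition state of the formyl member, 2.35 Å, is longer than that bond at the transition state of the trifluoromethyl member, 2.20 Å. Move one atom along to C2, the partner of C8. In the optimised structures, C8-C2 at the transition state of the trifluoromethyl member, 2.18 Å, is longer than that bond at the transition state of the formyl member, 2.08 Å.

Lengths are one measure, and bond orders are another. How far have the forming bonds come, counted over the two of them? The mean share of their change in bond order that the two forming bonds have made at the transition state of the formyl member, 37%, and that at the transition state of the trifluoromethyl member, 36%, are about the same. Which of the two stands further along in the formyl member? At the transition state of the formyl member, C8-C2 is further along than O3-C7. How evenly do the two forming bonds share the change? The synchronicity at the transition state of the formyl member, 0.72, is smaller than that at the transition state of the trifluoromethyl member, 0.87. And where on the path do these saddle points stand? The transition state is early in both members.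

The step ends in the five-membered rings `C[C@@:8]1(C2OCCO2)[CH2:2][C@@H:7](C=O)[O:3][S:1]1` and `C[C@@:8]1(C2OCCO2)[CH2:2][C@@H:7](C(F)(F)F)[O:3][S:1]1`, each built from S1, O3, C7, C2 and C8. How do the two ends compare? The reaction energy in electronic energy between the separate, relaxed molecules of the two sides at ωB97M-V/def2-TZVP//B3LYP-D3(BJ)/def2-SVP in the gas phase for the trifluoromethyl member, -37.7 kcal/mol, is lower than that for the formyl member, -35.0 kcal/mol.

The calculation that gave the geometries has barriers of its own, and there the barrier in electronic energy above the separated molecules at B3LYP-D3(BJ)/def2-SVP in the gas phase for the trifluoromethyl member, 11.5 kcal/mol, is higher than that for the formyl member, 8.5 kcal/mol.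

Does the barrier go with the O3-C7 distance in this pair?

In this pair the lower barrier in electronic energy above the separated molecules at ωB97M-V/def2-TZVP//B3LYP-D3(BJ)/def2-SVP in the gas phase goes with the longer O3-C7 distance at the transition state.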